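The bonds to be made and broken carry the labels of `CN(C)[CH2:1][CH2:8][Se@@:6](C)=[O:2]>>CN(C)[CH:1]=[CH2:8].C[Se:6][OH:2]`. H1-O2 forms. H1-C1 breaks, and C8-Se6 breaks. The step drawn here, read from left to right, is a selenoxide syn elimination.

The reactant `CN(C)[CH2:1][CH2:8][Se@@:6](C)=[O:2]` is an open chain with no ring as drawn, and two carbons link its nitrogen to its selenium. C1 carries the dimethylamino group, C8 and two hydrogens, one of which is the named H1. C8 is a methylene carbon, joined to C1 and Se6, and it bears nothing beyond its two hydrogens and these two neighbours. Se6 carries C8, a methyl group and O2, and O2 is drawn on Se6 with a double bond. The drawing also specifies a configuration at Se6.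

The reacting atoms lie along one connected path in the drawing: H1 on C1, C1 on C8, C8 on Se6 and Se6 on O2. H1 and O2 stand at the two ends of that path. The dimethylamino group stays on C1, and the methyl group stays on Se6; neither has a bond on the list of changes.

One reactant molecule gives two product molecules. In `[CH2:8]=[CH:1]N(C)C`, C1-C8 rises to a double bond; C1 now bears the dimethylamino group and one hydrogen, and C8 is a terminal methylene. In `C[Se:6][OH:2]`, Se6-O2 drops to a single bond; Se6 bears the methyl group and O2, and O2 bears the former H1.

Both barriers count from the reactant at its lowest located minimum, at B3LYP-D3(BJ)/def2-SVP in the gas phase, with geometries and harmonic frequencies of that level; in this class one molecule passes through the saddle point. Vibrations keep half a quantum each even at absolute zero: the zero-point energy; its change on the way to the saddle point goes into the barrier. In electronic energy 22.6 kcal/mol, with zero-point energy 19.1 kcal/mol: this reaction's correction comes to -3.5 kcal/mol. Over 69 counted reactions of the class: a median of -3.6 kcal/mol, -3.9 kcal/mol to -3.3 kcal/mol for four in five. A margin of 0.3 kcal/mol around the electronic barrier less 3.6 kcal/mol took in at least four in five of these reactions: keep it for a further reaction. For this reaction the median correction gives 19.0 kcal/mol, the computed barrier 19.1 kcal/mol: a gap of 0.1 kcal/mol, inside the margin. B3LYP-D3(BJ)/def2-SVP puts this step's electronic barrier too low: on the same geometries ωB97M-V/def2-TZVP gives 30.8 kcal/mol.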